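Question: what happens, bond by bond, in the step `C[C:7]#[N+:9][CH2-:3].C[C:1]#[C:6]c1cccc(C#N)c1>>C[C:7]1=[N:9][CH2:3][C:6](c2cccc(C#N)c2)=[C:1]1C`, and what does it cost in energy?

Answer: C7-C1 and C3-C6 have to form, and the drawing shows no bond breaking outright. C1-C6 and C7-N9, triple bonds on the left, each drop to a double bond. The step drawn here, read from left to right, is a 1,3-dipolar cycloaddition of a nitrile ylide to an alkyne. The product is `CC1=NCC(c2cccc(C#N)c2)=C1C`, a ring of five atoms.

Partner A is `[CH2-:3][N+:9]#[C:7]C`, which bears C3, C7 and N9, and partner B is `C[C:1]#[C:6]c1cccc(C#N)c1`, which bears C1 and C6. On partner A, C7 carries a methyl group, C3 is the methylene end with the formal negative charge, and N9 between them has the formal positive charge. On partner B, C1 carries a methyl group and C6 a phenyl ring with a cyano group.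

This leaves several questions open. Do the two new bonds form in one stage or in two? How long are they at the saddle point, and where does that point lie between the two ends? Which partner gives electrons?

On the first question, along the path the bonds change in one stage. The saddle point shows C7-C1 at 2.34 Å and C3-C6 at 2.62 Å at the transition state. The finished ring has C7-C1 at 1.48 Å at the product end of the path and C3-C6 at 1.51 Å.

The charges are IAO charges and the bond orders are of Wiberg's kind, in the IAO basis, at B3LYP-D3(BJ)/def2-SVP. How far has each new bond come? The saddle point carries a bond order of 0.24 for C7-C1 at the transition state and a bond order of 0.16 for C3-C6. C7-C1 stands at 22% of its change in bond order, and C3-C6 stands at 15% of its change in bond order. On average the two forming bonds stand at 19% of their change in bond order, and the calculation assigns a synchronicity of 0.82 at the transition state. The bonds already present in the partners stand with a bond order of 2.50 for C1-C6 at the transition state and a bond order of 1.50 for C3-N9. Where, then, does this point lie along the path? The saddle point is early.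

Now the flow of electrons between the partners. Partner A has given up 0.18 e of charge at the transition state, and partner B has taken up 0.18 e of charge at the transition state. At the carbon that bears the methyl group on partner A, the calculation has C7 with a charge of -0.07 e at the reactant end of the path and C7 with a charge of 0.06 e at the transition state.

How high is the climb to this saddle point? Unless something else is named, an energy here is an electronic energy at B3LYP-D3(BJ)/def2-TZVP on geometries from B3LYP-D3(BJ)/def2-SVP in the gas phase, and a barrier is counted from the separated molecules. The step has a barrier in electronic energy above the separated molecules at B3LYP-D3(BJ)/def2-TZVP//B3LYP-D3(BJ)/def2-SVP in the gas phase that comes to 7.0 kcal/mol.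

What does it take to bend each partner into its shape at the saddle point? The electronic distortion energy of partner A at B3LYP-D3(BJ)/def2-SVP in the gas phase, 9.0 kcal/mol, is larger than that of partner B, 7.8 kcal/mol. Set against this cost is an electronic interaction energy of -11.5 kcal/mol between the two distorted partners at the transition state at B3LYP-D3(BJ)/def2-SVP in the gas phase.

Where does the step end? Its end point lies at a reaction energy of -85.8 kcal/mol in electronic energy between the separate, relaxed molecules of the two sides at B3LYP-D3(BJ)/def2-TZVP//B3LYP-D3(BJ)/def2-SVP in the gas phase. B3LYP-D3(BJ)/def2-TZVP puts this step's reaction energy too high: on the same geometries ωB97M-V/def2-TZVP gives -95.2 kcal/mol.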